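When `COC(=O)C[N+:5](=[CH2:6])[O-:7]` meets `Fc1c(F)c(F)c([C:1]#[CH:9])c(F)c1F`, does the alkyne carbon that carries the pentafluorophenyl ring end up bonded to oxygen or to carbon?

Start with the atoms. In the molecule with the ester, N5 carries a positive formal charge, a double bond to the methylene carbon C6 and a single bond to O7, which carries the negative charge. The methyl ester arm hangs on N5 through its own methylene group. In the alkyne, the triple bond joins C1, which bears the ring with its five fluorines, to C9, which bears the hydrogen. The two ends of the ester molecule, C6 and O7, have to find the two alkyne carbons, and there are two ways to pair them.

Pairing one joins C6 to C9 and O7 to C1, the substituted carbon at oxygen path: `COC(=O)C[N+:5](=[CH2:6])[O-:7].Fc1c(F)c(F)c([C:1]#[CH:9])c(F)c1F>>COC(=O)C[N:5]1[CH2:6][CH:9]=[C:1](c2c(F)c(F)c(F)c(F)c2F)[O:7]1`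

Pairing two joins C6 to C1 and O7 to C9, the substituted carbon at carbon path: `COC(=O)C[N+:5](=[CH2:6])[O-:7].Fc1c(F)c(F)c([C:1]#[CH:9])c(F)c1F>>COC(=O)C[N:5]1[CH2:6][C:1](c2c(F)c(F)c(F)c(F)c2F)=[CH:9][O:7]1`

Either way two bonds form, a five-membered ring closes over N5, C6, the two former alkyne carbons and O7, the C1-C9 triple bond becomes a double bond, and C6-N5 drops to a single bond. The products are isomers: in one the fluorinated ring stands on the ring carbon next to oxygen, in the other on the ring carbon next to the methylene carbon.

Three things are open. How far has each new bond come at each transition state? Do the two new bonds of one path move evenly? And do the barriers of the two paths differ by enough to separate them?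

Bookkeeping for the progress figures: the bond orders are of Wiberg's kind, in the IAO basis, at B3LYP-D3(BJ)/def2-SVP.

Follow pairing one to its transition state, where the five reacting atoms form a ring. C6-C9 stands at 38% of its change in bond order at the transition state of the substituted carbon at oxygen path, while O7-C1 stands at 22% of its change in bond order.

Now pairing two, again with a ring of five reacting atoms at its transition state. C6-C1 stands at 28% of its change in bond order at the transition state of the substituted carbon at carbon path, and O7-C9 stands at 31% of its change in bond order.

Next comes the height of each path, with a convention to keep in mind: what follows is electronic energy at ωB97M-V/def2-TZVP on geometries from B3LYP-D3(BJ)/def2-SVP in the gas phase, with each barrier counted from the separated molecules, wherever nothing else is named. Set side by side in the calculation, the barrier in electronic energy above the separated molecules at ωB97M-V/def2-TZVP//B3LYP-D3(BJ)/def2-SVP in the gas phase on the substituted carbon at carbon path, 8.2 kcal/mol, and that on the substituted carbon at oxygen path, 8.5 kcal/mol, are about the same. The barrier in electronic energy above the separated molecules at ωB97M-V/def2-TZVP//B3LYP-D3(BJ)/def2-SVP in the gas phase of the substituted carbon at oxygen path and that of the substituted carbon at carbon path lie 0.3 kcal/mol apart, which counts as about the same. For the opening question, the substituted carbon at carbon path and the substituted carbon at oxygen path lie too close to name a winner.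

What about the two transition states themselves? Their overall progress comes up here: the mean share of their change in bond order that the two forming bonds have made at the transition state of the substituted carbon at carbon path, 29%, and that at the transition state of the substituted carbon at oxygen path, 30%, are about the same. On where they stand along the path, the transition state is early in both paths.

Then the balance between the two new bonds of each path: the synchronicity at the transition state of the substituted carbon at carbon path, 0.95, is larger than that at the transition state of the substituted carbon at oxygen path, 0.73. Bond by bond, at the transition state of the substituted carbon at oxygen path, C6-C9 is further along than O7-C1, and O7-C9 and C6-C1 are about equally far along at the transition state of the substituted carbon at carbon path.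

Beyond the transition states lie the two ring products, `COC(=O)CN1CC=C(c2c(F)c(F)c(F)c(F)c2F)O1` and `COC(=O)CN1CC(c2c(F)c(F)c(F)c(F)c2F)=CO1`. For these two, the reaction energy in electronic energy between the separate, relaxed molecules of the two sides at ωB97M-V/def2-TZVP//B3LYP-D3(BJ)/def2-SVP in the gas phase on the substituted carbon at oxygen path, -53.8 kcal/mol, is higher than that on the substituted carbon at carbon path, -56.4 kcal/mol.

One final pair of barriers for the notes: the barrier in electronic energy above the separated molecules at B3LYP-D3(BJ)/def2-SVP in the gas phase on the substituted carbon at carbon path, 1.8 kcal/mol, and that on the substituted carbon at oxygen path, 1.9 kcal/mol, are about the same.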